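What sits on and next to the reacting atoms can be read off the reaction as drawn: `C[Se@@:1](=[O:3])[CH2:5][CH2:4]c1ccoc1>>C[Se:1][OH:3].c1cc([CH:4]=[CH2:5])co1`. As drawn, from left to right, this step is a selenoxide syn elimination.

What does the selenium atom carry? Se1 bears a methyl group, the oxygen O3 drawn with a double bond, and the methylene carbon C5. The reactant is drawn with a defined configuration at Se1.

What stands beyond C5? Its neighbour is C4, a second methylene carbon, and these two carbons form the chain between the selenium atom and the furan ring. C4 bears two hydrogens, one of them H4, and is bonded to a ring carbon that has no bond to the ring oxygen. The furan ring has five atoms, one of them oxygen.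

Where does the hydrogen end up? H4 starts on C4, and O3 is the atom that receives it: H4-O3 forms and H4-C4 breaks.

What happens to the carbon chain? C5-Se1 breaks, which takes the chain off the selenium atom, and C4-C5 rises to a double bond, while Se1-O3 drops to a single bond. The methyl group and the furan ring take part in none of these bond changes as drawn.

What is new in the products? One molecule gives two. In `C[Se:1][OH:3]`, Se1 bears the methyl group and O3, and O3 now bears the former H4. In `[CH2:5]=[CH:4]c1ccoc1`, C4 bears the furan ring and one hydrogen, and C5 is a methylene end.

Barriers from the reactant at its lowest located minimum, in electronic energy, in the gas phase, on geometries optimised at B3LYP-D3(BJ)/def2-SVP. At M06-2X/def2-TZVP this step's barrier is 25.5 kcal/mol, at ωB97M-V/def2-TZVP 26.3 kcal/mol: a move by +0.8 kcal/mol. Among the 57 steps of its class computed alike the median move is +0.8 kcal/mol; between +0.4 kcal/mol and +1.1 kcal/mol lie eight of ten: this step lies inside that span. The barrier at M06-2X/def2-TZVP with the class's median added came within 0.4 kcal/mol of the barrier at ωB97M-V/def2-TZVP in eight of ten or more of these steps: allow for as much on a next step of the class. On this step itself 25.5 kcal/mol with the median added gives 26.3 kcal/mol, 0.0 kcal/mol from the 26.3 kcal/mol at ωB97M-V/def2-TZVP: within that allowance; taken as it is, the barrier at M06-2X/def2-TZVP misses that at ωB97M-V/def2-TZVP by 0.8 kcal/mol; this step is itself among the 57 steps counted.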